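What changes between the two sides of this step, atom by atom?

Let us take it from the drawing: `CC[CH:3](CC)[CH2:9][S@:8](C)=[O:5]>>CC[C:3](CC)=[CH2:9].C[S:8][OH:5]`. As drawn, from left to right, this step is a sulfoxide syn elimination. C3 carries two ethyl groups and the hydrogen H3, and it is bonded to the methylene carbon C9. C9 is bonded to the sulfur S8, which carries a methyl group and the oxygen O5. All of this is one molecule on the left, the sulfoxide `CC[CH:3](CC)[CH2:9][S@:8](C)=[O:5]`. The right side has two molecules. One is the alkene `[CH2:9]=[C:3](CC)CC`, with both ethyl groups on C3 and with C9 as a terminal methylene end. The other is methanesulfenic acid, `C[S:8][OH:5]`, in which S8 is bonded to the methyl group and to O5, and the former H3 sits on O5. H3-O5 forms as the new bond. H3-C3 breaks, and C9-S8 breaks. C3-C9 rises to a double bond, and S8-O5 drops to a single bond.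

Both levels are run on one set of geometries, from B3LYP-D3(BJ)/def2-SVP; a reaction energy is the difference between the separate, relaxed molecules of the two sides; the comparison is of electronic energies in the gas phase. For this step the calculation gives a reaction energy of 14.0 kcal/mol at M06-2X/def2-TZVP and of 15.9 kcal/mol at ωB97M-V/def2-TZVP: a shift of +1.9 kcal/mol. For this class (121 counted steps), the median shift is +1.9 kcal/mol, with eight of ten between +1.5 kcal/mol and +2.4 kcal/mol; this step, one of those counted, lies inside that span. For a further step of this class, the estimate of the reaction energy at ωB97M-V/def2-TZVP is the value at M06-2X/def2-TZVP plus 1.9 kcal/mol, give or take 0.5 kcal/mol (how far that span reaches from its median); that margin is on the change of level alone. On this step 14.0 kcal/mol plus 1.9 kcal/mol gives 15.9 kcal/mol, which is the value computed at ωB97M-V/def2-TZVP to the tenth; without the median shift the two values lie 1.9 kcal/mol apart.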